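`FC(F)(F)[C:6]#[N+:5][O-:7].COc1ccc(C[C:1]#[CH:4])cc1`

C6-C1 and O7-C4 are the two bonds to be made in `FC(F)(F)[C:6]#[N+:5][O-:7].COc1ccc(C[C:1]#[CH:4])cc1>>COc1ccc(C[c:1]2[c:6](C(F)(F)F)[n:5][o:7][cH:4]2)cc1`; which bonds are to be broken?

The step drawn here, read from left to right, is a 1,3-dipolar cycloaddition of a nitrile oxide to an alkyne.

What are the two molecules on the left? The nitrile oxide is a chain of three atoms: C6 is triple-bonded to N5, and N5 is singly bonded to O7. N5 carries a formal positive charge and O7 a formal negative charge, and the molecule as a whole is neutral. A trifluoromethyl group stands on C6. In the alkyne, C1 is triple-bonded to C4. C4 is the terminal carbon and carries one hydrogen. C1 carries a methylene group, which leads to a benzene ring with a methoxy group in the para position.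

What stands on the right? A single neutral molecule, an isoxazole with a five-membered ring in which nitrogen and oxygen are neighbours. The ring runs C1, C6, N5, O7, C4 and closes back on C1, and the formal charges of the left side are absent.

Is any pair of atoms parted? None is: every atom bonded to a partner on the left is still bonded to that partner on the right. The two triple bonds of the left side are absent on the right.

Where do the new bonds place the groups? The new bond C6-C1 puts the trifluoromethyl group and the methylene group on neighbouring ring carbons. The new bond O7-C4 puts the hydrogen-bearing carbon next to the ring oxygen.

The energies are electronic, in the gas phase; the geometries come from B3LYP-D3(BJ)/def2-SVP and stay the same at both levels; reaction energies are differences between the separate, relaxed molecules of the two sides.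

For this step the calculation gives a reaction energy of -86.8 kcal/mol at M06-2X/def2-TZVP and of -90.8 kcal/mol at ωB97M-V/def2-TZVP: the reaction energy shifts by -4.0 kcal/mol.

For this class (231 counted steps), the same change of level shifts the reaction energy by -4.8 kcal/mol in the median, by -5.4 kcal/mol to -3.9 kcal/mol in eight of ten; this step, one of those counted, lies inside that span.

As to a further step of the class, the class's rule gives its reaction energy at ωB97M-V/def2-TZVP as the one at M06-2X/def2-TZVP less 4.8 kcal/mol, usually to within 0.9 kcal/mol (how far the span above reaches from its median); the margin is on the shift between the two levels alone, not on how accurate either level is.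

Worked on this step, -86.8 kcal/mol less 4.8 kcal/mol makes -91.6 kcal/mol, where ωB97M-V/def2-TZVP gives -90.8 kcal/mol; 0.8 kcal/mol apart, inside the margin.

How often such an estimate holds was counted on some computed cases of the class; for further cases it may hold less often.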